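`C[N+:8]([B-:4](F)(F)[CH2:7][C:5](c1cc(F)cc(F)c1)=[CH2:3])=[CH2:6]>>C[N:8]([B:4](F)F)[CH2:6][CH2:3][C:5](c1cc(F)cc(F)c1)=[CH2:7]`

`C[N+:8]([B-:4](F)(F)[CH2:7][C:5](c1ccco1)=[CH2:3])=[CH2:6]>>C[N:8]([B:4](F)F)[CH2:6][CH2:3][C:5](c1ccco1)=[CH2:7]`

One class holds both reactions shown: taken from left to right as drawn, either one is a transfer of the allyl group from boron to the imine carbon within the adduct of an allylborane with an imine, over a ring of six, giving an aminoborane.

Both reactions are built on one frame, and a single group on C5 tells them apart. The left-hand side of the 3,5-difluorophenyl member and of the 2-furyl member is one molecule, neutral overall, with two formal charges: N8 is positive and B4 is negative. N8 carries a methyl group, a double bond to the methylene carbon C6 and a single bond to B4. B4 carries two fluorines and the allyl chain through C7. In that chain, C5 has a single bond to C7 and a double bond to the end methylene C3. The right-hand side is an open-chain aminoborane with no formal charges. It has one new bond, C3-C6, and C7-B4 is gone. C5-C7 rises to a double bond, C3-C5 drops to a single bond, and N8-C6 drops to a single bond. The changed group sits directly on C5 on both sides of the arrow. C5 is an atom whose two bonds to carbon change, and it is the neighbour of both C3 and C7. In the 3,5-difluorophenyl member the group is a six-carbon ring with two fluorines. In the 2-furyl member it is a five-membered ring with one oxygen, bonded to C5 through the ring carbon beside that oxygen.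

What is compared throughout is the reaction energy at B3LYP-D3(BJ)/def2-SVP in the gas phase; lower means more negative or less positive, and a lower member is named only where the two differ by more than 1.0 kcal/mol; structures are not part of the comparison: reactants and products are those of B3LYP-D3(BJ)/def2-SVP, and so are the harmonic frequencies; both reaction energies are defined alike: the difference between the reactant and the product, each at its lowest located minimum, with the left-hand side subtracted; zero-point correction means adding, for each molecule, the energy that its harmonic vibrations keep at absolute zero.

The 3,5-difluorophenyl member has a reaction energy of -24.6 kcal/mol in electronic energy, the 2-furyl member one of -23.4 kcal/mol; the difference comes to 1.2 kcal/mol, and the lower value belongs to the 3,5-difluorophenyl member.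

The 3,5-difluorophenyl member's reaction energy in the zero-point-corrected energy amounts to -22.7 kcal/mol, the 2-furyl member's to -21.5 kcal/mol; the two differ by 1.2 kcal/mol, with the 3,5-difluorophenyl member the lower.

The 2-furyl member's reaction energy less the 3,5-difluorophenyl member's equals the energy of an exchange on paper, in which the 2-furyl member's reaction runs forwards and the 3,5-difluorophenyl member's backwards.

From electronic energy to the zero-point-corrected energy, +1.9 kcal/mol is the shift of the 3,5-difluorophenyl member's reaction energy and +1.9 kcal/mol that of the 2-furyl member's: the difference stays at +1.2 kcal/mol, the same to the tenth.

The count for this class covers 182 pairs built from 134 reactions: the median sizes are 1.8 kcal/mol for the shift of a reaction energy and 0.1 kcal/mol for the change of a difference; in eight pairs out of ten the change stays at 0.2 kcal/mol or less; ranking is possible in electronic energy for 102 pairs: in the zero-point-corrected energy the ranking comes out the same in 97, opposite in none, too close to call in 5; this pair was itself counted for the class.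

Looking ahead to the next pair of this class, no correction is applied: the difference in electronic energy is taken over in the zero-point-corrected energy, and eight times out of ten that misses by 0.2 kcal/mol or less; of the 102 ranked pairs the ranking survives in 97; a difference changes by 0.1 kcal/mol in the median, a reaction energy on its own shifts by 1.8 kcal/mol: at least twice as much; the accuracy of the harmonic treatment is not what these counts test.

The rule holds exactly here: the difference is the same to the tenth at both settings; the 3,5-difluorophenyl member stays the lower member, in electronic energy and in the zero-point-corrected energy.

How often such an estimate holds was counted on some computed cases of the class; for further cases it may hold less often.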